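In `C[C:5](=O)[O:8]/[CH:6]=[CH:3]\[C:4](c1cccc([N+](=O)[O-])c1)=[O:7]>>C[C:5](=O)[O:7]/[C:4](c1cccc([N+](=O)[O-])c1)=[CH:3]\[CH:6]=[O:8]`, one bond has to form, O7-C5, and one has to break, O8-C5. As drawn, from left to right, this step is a 1,5-shift of an acyl group between the two oxygens of an enol ester of a 1,3-dicarbonyl compound.

Read from the drawing, C5 is the carbonyl carbon of the acyl group and keeps its methyl group and its own carbonyl oxygen throughout. In the reactant this group sits on O8, and O8 is attached to C6. The second oxygen, O7, is the ketone oxygen on C4, and C4 carries the nitro-substituted ring. O8, C6, C3, C4 and O7 make up the chain that joins the old attachment point of the acyl group to the new one. In the drawn product, C4-C3 rises to a double bond and C6-O8 rises to a double bond, while O7-C4 drops to a single bond and C3-C6 drops to a single bond. The ketone of the reactant has given way to an aldehyde at C6.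

Three questions remain open. How high does the saddle point between these two structures stand? How far does that figure move when the same structures are evaluated at other levels, or inside a continuum medium? And how do the two ends of the path compare in energy?

One saddle point can carry several barriers, each correct on its own terms. Barriers are counted from the reactant at its lowest located minimum; unless something else is named they are given in electronic energy, in the gas phase, at ωB97M-V/def2-TZVP//B3LYP-D3(BJ)/def2-SVP. For the passage of the acyl group from O8 to O7, the calculation arrives at a barrier of 16.7 kcal/mol in electronic energy above the reactant at its lowest located minimum at ωB97M-V/def2-TZVP//B3LYP-D3(BJ)/def2-SVP in the gas phase.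

The next variation concerns the level alone. Keeping the structures of the saddle point and of the minima on both sides as B3LYP-D3(BJ)/def2-SVP gave them, the barrier in electronic energy above the reactant at its lowest located minimum in the gas phase is 13.8 kcal/mol at B3LYP-D3(BJ)/def2-SVP, 13.7 kcal/mol at B3LYP-D3(BJ)/6-31G(d), 18.8 kcal/mol at M06-2X/def2-TZVP, 17.1 kcal/mol at ωB97X-D/6-311+G(d,p) and 16.7 kcal/mol at ωB97M-V/def2-TZVP. Each of these can be set against the level that supplied the geometries. For the first pair, in electronic energy in the gas phase, the change from B3LYP-D3(BJ)/def2-SVP to B3LYP-D3(BJ)/6-31G(d)//B3LYP-D3(BJ)/def2-SVP moves the barrier, counted from the reactant at its lowest located minimum, by 0.1 kcal/mol, which counts as about the same. The next comparison is this: in electronic energy in the gas phase, the change from B3LYP-D3(BJ)/def2-SVP to M06-2X/def2-TZVP//B3LYP-D3(BJ)/def2-SVP raises the barrier, counted from the reactant at its lowest located minimum, by 5.0 kcal/mol. The third pair completes the set: in electronic energy in the gas phase, the change from B3LYP-D3(BJ)/def2-SVP to ωB97X-D/6-311+G(d,p)//B3LYP-D3(BJ)/def2-SVP raises the barrier, counted from the reactant at its lowest located minimum, by 3.3 kcal/mol.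

What does a continuum medium do to this barrier? Two models of each of two media are available. With the first, going from the gas phase to a conductor-like polarizable continuum model of acetonitrile at B3LYP-D3(BJ)/def2-SVP, in electronic energy, raises the barrier, counted from the reactant at its lowest located minimum, by 1.4 kcal/mol. With its counterpart for the same medium, going from the gas phase to the SMD (solvation model based on density) continuum model of acetonitrile at B3LYP-D3(BJ)/def2-SVP, in electronic energy, moves the barrier, counted from the reactant at its lowest located minimum, by 0.5 kcal/mol, which counts as about the same. For the second medium, going from the gas phase to a conductor-like polarizable continuum model of toluene at B3LYP-D3(BJ)/def2-SVP, in electronic energy, moves the barrier, counted from the reactant at its lowest located minimum, by 0.8 kcal/mol, which counts as about the same. Its counterpart completes the comparison: going from the gas phase to the SMD (solvation model based on density) continuum model of toluene at B3LYP-D3(BJ)/def2-SVP, in electronic energy, moves the barrier, counted from the reactant at its lowest located minimum, by 0.1 kcal/mol, which counts as about the same.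

There remains the place where the step leads. The step has a 0.6 kcal/mol reaction energy in electronic energy between the minima at the two ends of the path at B3LYP-D3(BJ)/def2-SVP in the gas phase. It also has a 1.2 kcal/mol reaction energy in electronic energy between the minima at the two ends of the path at ωB97M-V/def2-TZVP//B3LYP-D3(BJ)/def2-SVP in the gas phase.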